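Question: how high is the barrier of the rearrangement of `C/[CH:3]=[CH:4]/[CH2:9][N+:8](C)(C)[O-:2]` to `C=C[C@H](C)ON(C)C`, and how does that number move when the same saddle point is evaluated with other functionals and another basis set?

At the saddle point the reacting atoms O2, N8, C9, C4 and C3 form a ring of five atoms, and every bond that changes lies in that ring. The labelled reaction is `C/[CH:3]=[CH:4]/[CH2:9][N+:8](C)(C)[O-:2]>>C[C@@H:3]([CH:4]=[CH2:9])[O:2][N:8](C)C`. In the reactant, O2 carries the negative formal charge and is bonded to N8 alone, while N8 carries the positive charge and holds two methyl groups and the methylene carbon C9. From C9 the chain runs to C4 and on to C3, which bears the terminal methyl group. In the product, O2 is attached to C3, and N8 has no formal charge. Four changes are therefore needed. C3-O2 forms. C9-N8 breaks. C3-C4 drops to a single bond. C4-C9 rises to a double bond. The link between O2 and N8 is kept on both sides, and C3 becomes a stereocentre.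

The saddle point and the minima on both sides were optimised at B3LYP-D3(BJ)/def2-SVP; each of the other levels is a single point on those geometries. What is the climb at the geometry's own level? What do the other levels make of it? A convention comes ahead of the energies: unless something else is named, an energy here is an electronic energy at B3LYP-D3(BJ)/def2-SVP in the gas phase, and a barrier is counted from the reactant at its lowest located minimum.

For the climb itself the calculation gives a 10.3 kcal/mol barrier in electronic energy above the reactant at its lowest located minimum at B3LYP-D3(BJ)/def2-SVP in the gas phase. Changing the functional while keeping the basis set, the calculation gives a 13.2 kcal/mol barrier in electronic energy above the reactant at its lowest located minimum at PBE0-D3(BJ)/def2-SVP//B3LYP-D3(BJ)/def2-SVP in the gas phase. With that functional and the other basis set it gives a 16.7 kcal/mol barrier in electronic energy above the reactant at its lowest located minimum at PBE0-D3(BJ)/def2-TZVP//B3LYP-D3(BJ)/def2-SVP in the gas phase. The next functional yields a 17.1 kcal/mol barrier in electronic energy above the reactant at its lowest located minimum at ωB97M-V/def2-SVP//B3LYP-D3(BJ)/def2-SVP in the gas phase. For the remaining one the result is a 16.6 kcal/mol barrier in electronic energy above the reactant at its lowest located minimum at ωB97X-D/def2-SVP//B3LYP-D3(BJ)/def2-SVP in the gas phase.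

How does the product side stand against the reactant? At the geometry's own level the calculation gives a reaction energy of -15.5 kcal/mol in electronic energy between the separate, relaxed molecules of the two sides at B3LYP-D3(BJ)/def2-SVP in the gas phase. The single points then give a reaction energy of -14.4 kcal/mol in electronic energy between the separate, relaxed molecules of the two sides at PBE0-D3(BJ)/def2-SVP//B3LYP-D3(BJ)/def2-SVP in the gas phase and a reaction energy of -10.5 kcal/mol in electronic energy between the separate, relaxed molecules of the two sides at PBE0-D3(BJ)/def2-TZVP//B3LYP-D3(BJ)/def2-SVP in the gas phase. The two remaining functionals give a reaction energy of -17.2 kcal/mol in electronic energy between the separate, relaxed molecules of the two sides at ωB97M-V/def2-SVP//B3LYP-D3(BJ)/def2-SVP in the gas phase and a reaction energy of -15.8 kcal/mol in electronic energy between the separate, relaxed molecules of the two sides at ωB97X-D/def2-SVP//B3LYP-D3(BJ)/def2-SVP in the gas phase.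

Now the shifts of the barrier, in the same order of levels. According to the calculation, going from B3LYP-D3(BJ)/def2-SVP to PBE0-D3(BJ)/def2-SVP//B3LYP-D3(BJ)/def2-SVP, in electronic energy in the gas phase, raises the barrier, counted from the reactant at its lowest located minimum, by 2.9 kcal/mol. Likewise, going from B3LYP-D3(BJ)/def2-SVP to PBE0-D3(BJ)/def2-TZVP//B3LYP-D3(BJ)/def2-SVP, in electronic energy in the gas phase, raises the barrier, counted from the reactant at its lowest located minimum, by 6.4 kcal/mol. Next, going from B3LYP-D3(BJ)/def2-SVP to ωB97M-V/def2-SVP//B3LYP-D3(BJ)/def2-SVP, in electronic energy in the gas phase, raises the barrier, counted from the reactant at its lowest located minimum, by 6.8 kcal/mol. Finally, going from B3LYP-D3(BJ)/def2-SVP to ωB97X-D/def2-SVP//B3LYP-D3(BJ)/def2-SVP, in electronic energy in the gas phase, raises the barrier, counted from the reactant at its lowest located minimum, by 6.2 kcal/mol.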